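Take the drawing and look at what sits on and next to the reacting atoms: `C[C:4](C)([C:9]#[CH:3])[O:5][S@@:8](=O)c1ccc([N+](=O)[O-])cc1>>C[C:4](C)=[C:9]=[CH:3][S@:8](=O)(c1ccc([N+](=O)[O-])cc1)=[O:5]`. The step drawn here, read from left to right, is a [2,3] rearrangement of a propargyl sulfinate to an allenyl sulfone. What do you find at C4 in the reactant? Two methyl groups, O5 and C9, and C9 is triply bonded to C3, a terminal carbon with one hydrogen. O5 links C4 to S8. S8 also carries a second oxygen, doubly bonded and without a label, and a benzene ring with a nitro group para to the sulfur.

Which bonds have to change? You can name them by comparing the two sides of the arrow. C3-S8 forms, a new bond between the alkyne end and the sulfur. C4-O5 breaks. O5-S8 rises to a double bond. C9-C4 rises to a double bond. C3-C9 is triple on the left and double on the right.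

What do you see at each atom of the product? C3 holds S8 and one hydrogen, C9 stands between two double bonds, and C4 ends the chain with its two methyl groups. S8 has four partners: C3, the benzene ring and two doubly bonded oxygens, with O5 among them. And at the saddle point? There the reacting atoms C3, C9, C4, O5 and S8 form a ring of five atoms.

Barriers are heights above the reactant at its lowest located minimum; one level serves throughout, B3LYP-D3(BJ)/def2-SVP, and the energies are electronic; every structure stays as optimised in the gas phase; a solvent model changes the energy alone. For this step a barrier of 29.7 kcal/mol in the gas phase stands beside one of 27.9 kcal/mol in a conductor-like polarizable continuum model of acetonitrile; that makes a shift of -1.8 kcal/mol. Looking at all 79 counted steps of this class, eight of ten shifts lie from -3.1 kcal/mol to -1.3 kcal/mol, around a median of -1.9 kcal/mol; this step belongs to those counted and lies within that span. For a further step that belongs to this class, the class's rule gives that step's barrier in the conductor-like model of acetonitrile as the one in the gas phase less 1.9 kcal/mol, plus or minus 1.2 kcal/mol (so far does the span reach from its median); the margin is on the shift alone, not on how true the continuum model is; with 1.2 kcal/mol of margin on 1.9 kcal/mol, eight cases of ten share the sign of the shift, while its size runs from -3.1 kcal/mol to -1.3 kcal/mol. Taking this step as the case, 29.7 kcal/mol less 1.9 kcal/mol is 27.8 kcal/mol; in the conductor-like model of acetonitrile the calculation finds 27.9 kcal/mol, a distance of 0.1 kcal/mol, inside the margin; the barrier in the gas phase, left as it is, lies 1.8 kcal/mol from the value computed in the conductor-like model of acetonitrile.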